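How high is the barrier of this step? Turn to the drawing before you answer.

`[Pd:6](<-[C:5]1N(C=CN1c1c(cccc1C(C)C)C(C)C)c1c(cccc1C(C)C)C(C)C)([CH2:4][CH2:1]c1c(S(=O)(=O)NC(=O)c2nc3n(n2)c(C)cc(n3)C)cccc1)[Br:2]>>[PdH:6]<-1(<-[C:5]2N(C=CN2c2c(C(C)C)cccc2C(C)C)c2c(C(C)C)cccc2C(C)C)(<-[CH2:4]=[CH:1]1c1ccccc1S(NC(c1nc2nc(C)cc(n2n1)C)=O)(=O)=O)[Br:2]`

Behind both geometries and energies stands OrbMol v2, which is a neural network potential. You are looking at a palladium alkyl: C4 is a methylene carbon on Pd6, and C1 follows it, holding H1 and a benzene ring. Next to C1 on that ring stands a sulfonamide, and its nitrogen carries an acyl group attached to a fused heterocycle with methyl groups. What happens here is the loss of a beta hydrogen from a palladium alkyl to the metal. What else sits on the metal? In the starting complex Pd6 carries a bis(diisopropylphenyl) imidazolylidene carbene and bromide. Which atoms move? By the drawing, Pd6-H1 forms, and C1-H1 breaks; C1 joins Pd6 as part of the bound alkene. Is anything hidden in the starting structure? The drawing omits it, but at the start H1 and C1 are already held by Pd6, an agostic contact. And how are the groups placed around the metal? On Pd6, C4 lies opposite C5 at the start and the former H1 opposite Br2 at the end; rearranged forms were not examined.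

Now follow the shape through the three points. Where does H1 go? In the starting form C1-H1 is 1.21 Å, at the top of the barrier 1.62 Å, and at the top of the barrier Pd6-H1 is 1.56 Å, in the final form 1.53 Å. What happens to the alkyl carbons as they become an alkene? Pd6-C1 moves from 2.28 Å in the starting form to 2.24 Å at the top of the barrier. C4-C1 passes from 1.48 Å in the starting form to 1.41 Å at the top of the barrier and to 1.36 Å in the final form, and Pd6-C4 is 2.01 Å in the starting form, 2.11 Å at the top of the barrier and 2.26 Å in the final form. And the other groups on the metal? Pd6-Br2 runs from 2.44 Å through 2.49 Å at the top of the barrier to 2.54 Å, and Pd6-C5 measures 2.05 Å at the top of the barrier, against 2.10 Å in the starting form and 1.99 Å in the final form. Now watch the travelling hydrogen against the carbene. The angle C5-Pd6-H1 is 92° at the top of the barrier and 81° in the final form.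

OrbMol v2 approximates ωB97M-V/def2-TZVPD, and a small network taught at that level on similar steps corrected the electronic energies. Now return to your first question: how high is it? Energies are gas-phase electronic energy, counted from the starting minimum. The path crosses a saddle point 1.1 kcal/mol above the start. The barrier is that of one initial conformer. The end lies 2.8 kcal/mol below the start. In one direction, forward or back, the barrier lies near the method's error. The electronic energies contain no zero-point energy, while a hydrogen moves in this step.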